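In `CN(C)C(=O)[c:2]1cc[c:11]([O:8][CH2:7][CH:6]=[CH2:5])[cH:10][cH:1]1>>CN(C)C(=O)[C:2]1=[CH:1][C@@H:10]([CH2:5][CH:6]=[CH2:7])[C:11](=[O:8])C=C1`, the allyl chain C7, C6, C5 hangs on O8, O8 sits on ring carbon C11, and the dimethylamide group stands on C2, across the six-membered ring from C11. The neighbour C10 bears a hydrogen and nothing else. As drawn, C10-C5 forms and O8-C7 breaks. C11-O8 rises to a double bond, C7-C6 rises to a double bond, and C6-C5 drops to a single bond. On the right the ring is no longer a benzene ring: C10 carries the allyl chain and a hydrogen, and C11 is a ketone carbon.

The step drawn here, read from left to right, is a Claisen-type [3,3]-sigmatropic rearrangement of an allyl vinyl or allyl aryl ether, sulfide or amine.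

The forecaster reasoned that the loss of the benzene ring would add to the barrier. It reasoned that the dimethylamide group would draw electron density from C10 and nudge the barrier up. The forecaster expected the boat shape to add further cost. The forecaster judged that C10 would be reluctant to pyramidalize, so O8-C7 should change ahead of C10-C5. The forecaster reasoned that the ring ketone would lie above the ether in electronic energy, so the transition state should be late. The forecaster assumed a single transition state and no intermediate, so the path should run in one stage.

In what follows, energies are given in electronic energy at B3LYP-D3(BJ)/def2-SVP in the gas phase and a barrier is counted from the minimum at the reactant end of the path, unless something else is named. The transition state computed for this step is a boat. Here, by bond order is meant the Wiberg bond order in the IAO basis.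

Take C10-C5 and O8-C7 on the climb: once 24% of the stretch of the path in which the bonds change lies behind, the electronic energy at B3LYP-D3(BJ)/def2-SVP in the gas phase has come to 28.7 kcal/mol above the minimum at the reactant end of the path; C10-C5 measures 2.57 Å (bond order 0.08), O8-C7 measures 1.83 Å (0.63).

Where does the transition state lie? The transition state comes at 55% of the stretch of the path in which the bonds change. The blind forecast that the transition state would be late does not hold: the two forming and breaking bonds have made 55% of their change in bond order at the transition state, on average: by that measure (under 40% early, over 60% late) it is central; where it lies on the way, in per cent of the stretch, is another measure.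

How high is the saddle point? The calculation gives a barrier that comes to 44.1 kcal/mol in electronic energy above the minimum at the reactant end of the path at ωB97M-V/def2-TZVP//B3LYP-D3(BJ)/def2-SVP in the gas phase. The path itself has a barrier that comes to 37.2 kcal/mol in electronic energy above the minimum at the reactant end of the path at B3LYP-D3(BJ)/def2-SVP in the gas phase. The blind forecast of 38.0 kcal/mol for the barrier in electronic energy above the minimum at the reactant end of the path at B3LYP-D3(BJ)/def2-SVP in the gas phase proved 0.8 kcal/mol too high, which counts as a hit.

Do the two bonds change together or one after the other? The blind forecast that O8-C7 would change before C10-C5 along the path holds: along the path C10-C5 lags behind O8-C7. In figures, O8-C7 is half changed at 35% of the stretch of the path in which the bonds change, and C10-C5 is half changed at 66% of that stretch.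

On the overall form of the path, the blind forecast that the path would run in one stage holds: the path has a single stage.

Back at C10-C5 and O8-C7, once 99% of the stretch of the path in which the bonds change lies behind, the electronic energy at B3LYP-D3(BJ)/def2-SVP in the gas phase has come to 24.0 kcal/mol above the minimum at the reactant end of the path; C10-C5 measures 1.68 Å (bond order 0.86), O8-C7 measures 2.59 Å (0.02).

At 99% of that stretch the path is not yet at its end: the energy there lies 11.1 kcal/mol above the minimum at the product end of the path. The step has a reaction energy of 12.9 kcal/mol in electronic energy between the minima at the two ends of the path at B3LYP-D3(BJ)/def2-SVP in the gas phase.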